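The bonds that have to be made and broken are read from the labelled reaction `C[CH2:7][C@H:1](C=O)[O:9][C:8](C)=[O:5]>>C/[CH:7]=[CH:1]/C=O.C[C:8](=[O:9])[OH:5]`. The step drawn here, read from left to right, is an ester pyrolysis (syn elimination of an acid from a carboxylic or carbonic ester). One bond forms, H7-O5, and two break, H7-C7 and C1-O9. The reactant `C[CH2:7][C@H:1](C=O)[O:9][C:8](C)=[O:5]` is a butanal with an acetate ester on its second carbon. The aldehyde carbon is joined to C1, the stereocentre of the molecule. C1 bears four groups: a hydrogen, the formyl group, the ester oxygen O9 and C7. C7 is a methylene carbon that carries a methyl group, H7 and another hydrogen. O9 links C1 to the acyl carbon C8, and C8 bears a methyl group and the carbonyl oxygen O5. The reacting atoms lie in one chain, from H7 through C7, C1, O9 and C8 to O5. Three further bonds change their order as drawn: C7-C1 rises to a double bond, O9-C8 rises to a double bond, and C8-O5 drops to a single bond. The two products are `C/[CH:7]=[CH:1]/C=O` and `C[C:8](=[O:9])[OH:5]`. In the first, the new double bond C7-C1 has the trans arrangement drawn and stands next to the formyl group; C1 now bears one hydrogen and the formyl group, and C7 one hydrogen and the methyl group. The second is acetic acid, whose O5 now bears the former H7 and whose O9 is the carbonyl oxygen. At the saddle point the six atoms H7, C7, C1, O9, C8 and O5 form a ring, and the carbonyl of the formyl group is s-cis to the forming double bond C7-C1. Counted from the reactant at its lowest located minimum; in this class one molecule passes through the saddle point; all at B3LYP-D3(BJ)/def2-SVP in the gas phase, the geometries and harmonic frequencies too. Vibrations keep half a quantum each even at absolute zero: the zero-point energy; its change on the way to the saddle point goes into the barrier. A correction of -4.1 kcal/mol leads from 47.6 kcal/mol in electronic energy to 43.5 kcal/mol with zero-point energy. In the 208 reactions counted for this class the median correction is -4.7 kcal/mol, four in five from -5.1 kcal/mol to -4.2 kcal/mol. Among these reactions a correction of -4.7 kcal/mol brought the electronic barrier to the one with zero-point energy, within a margin of 0.5 kcal/mol, in at least four cases in five. Here: 47.6 kcal/mol less 4.7 kcal/mol leaves 42.9 kcal/mol, against 43.5 kcal/mol computed: 0.6 kcal/mol apart, outside the margin.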